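What barrier does the step `[CH2:8]=[CH:1][CH:4]=[CH2:5].C[CH:7]=[S:6]>>C[C@H:7]1[CH2:8][CH:1]=[CH:4][CH2:5][S:6]1` have in two kinds of calculation, where does it stand among its class, and what allowance does a next step need? The step drawn here, read from left to right, is a hetero-Diels-Alder reaction of a diene with a thiocarbonyl compound. Two bonds have to be made: C8-C7 and C5-S6. C8 and C5 are the methylene ends of the diene `[CH2:8]=[CH:1][CH:4]=[CH2:5]`, whose inner carbons are C1 and C4. C7 and S6 are the two ends of the carbon-sulfur double bond of `C[CH:7]=[S:6]`, and C7 carries a methyl group and one hydrogen. C8-C1, C4-C5 and C7-S6 each drop to a single bond, and C1-C4 rises to a double bond. The product `C[C@H:7]1[CH2:8][CH:1]=[CH:4][CH2:5][S:6]1` has a new six-membered ring of one sulfur and five carbons, in which S6 bears two carbons and C7 is a stereocentre with its methyl group and hydrogen. In the calculation the saddle point has the endo shape, its six reacting atoms forming a ring. Geometries from B3LYP-D3(BJ)/def2-SVP; on them electronic energies in the gas phase, barriers from the separated molecules. At B3LYP/def2-SVP this step's barrier is 13.6 kcal/mol, at B3LYP-D3(BJ)/def2-SVP 5.0 kcal/mol: a move by -8.6 kcal/mol. The moves of 148 steps computed alike in its class have the median -12.4 kcal/mol; between -14.7 kcal/mol and -9.6 kcal/mol fall eight of ten moves: this step lies over the upper end of that span. On a next step computed alike the B3LYP/def2-SVP barrier and the class's median together estimate the barrier that B3LYP-D3(BJ)/def2-SVP would give, allowance 2.8 kcal/mol: for eight of ten or more of the counted steps the allowance was enough. Taken as it is, this step's barrier at B3LYP/def2-SVP misses the one at B3LYP-D3(BJ)/def2-SVP by 8.6 kcal/mol; the sum with the median, 1.2 kcal/mol, is 3.8 kcal/mol off, outside the allowance. This step is one of the 148 steps counted.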